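`C/[CH:1]=[CH:3]/C(F)(F)F.C[C:7](=[O:10])[O:8][OH:2]`

In the alkene, the doubly bonded carbon C1 carries a methyl group and C3 carries a trifluoromethyl group. In the peracid, the terminal peroxide oxygen O2 carries H2 and is joined to O8, and O8 sits on C7, which also holds the carbonyl oxygen O10 and a methyl group. The reaction as drawn is `C/[CH:1]=[CH:3]/C(F)(F)F.C[C:7](=[O:10])[O:8][OH:2]>>C[C@@H:1]1[C@@H:3](C(F)(F)F)[O:2]1.C[C:7]([OH:10])=[O:8]`. As drawn, from left to right, this step is an epoxidation of an alkene by a peracid (the Prilezhaev reaction). Three bonds form, C1-O2, C3-O2 and H2-O10, and two break, O2-H2 and O2-O8; so O2 joins C1 and C3 in a ring, and H2 moves to O10.

The forecaster reasoned that all these changes would pass through a single transition state and that the path would have one stage. It reasoned that the trifluoromethyl group would draw electron density from the double bond and would make the alkene a poor nucleophile toward O2. The forecaster argued that more carbon-oxygen bonding should therefore develop before the oxygen transfer could proceed. The forecaster concluded that the transition state would be central. The same deactivation should put the barrier clearly above that of a simple alkene. The forecaster argued that O2-O8 cleavage should be well underway at the transition state, because the alkene would attack along the axis of that bond. H2 should stay largely on O2 there and should complete its shift to O10 mainly after the barrier. The forecaster concluded that O2-O8 would change before O2-H2.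

In the calculation, the level is B3LYP-D3(BJ)/def2-SVP in the gas phase and the energies are given in electronic energy, unless something else is named; a barrier is counted from the complex of the two partners. Charges are IAO charges and bond orders are Wiberg bond orders in the IAO basis. How many stages does the path have? The blind forecast that the path would run in one stage holds: the path has a single stage. For O2 and the atoms around it, at 24% of the stretch of the path in which the bonds change the electronic energy at B3LYP-D3(BJ)/def2-SVP in the gas phase is 17.8 kcal/mol above the complex of the two partners, with C1-O2 at 2.23 Å (bond order 0.14), C3-O2 at 2.21 Å (0.15), H2-O10 at 1.61 Å (0.14), O2-H2 at 1.00 Å (0.71), O2-O8 at 1.65 Å (0.76).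

Where does the transition state lie? The transition state lies at 46% of the stretch of the path in which the bonds change. The blind forecast that the transition state would be central does not hold: judged by how far the bond changes have come, the transition state is early. The climb to it amounts to a barrier of 22.3 kcal/mol in electronic energy above the complex of the two partners at B3LYP-D3(BJ)/def2-SVP in the gas phase. Beside it stands a barrier of 31.3 kcal/mol in electronic energy above the complex of the two partners at ωB97M-V/def2-TZVP//B3LYP-D3(BJ)/def2-SVP in the gas phase. The blind forecast of 22.0 kcal/mol for the barrier in electronic energy above the complex of the two partners at B3LYP-D3(BJ)/def2-SVP in the gas phase came out 0.3 kcal/mol too low, which counts as a hit.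

Which of the two breaking bonds, O2-O8 or O2-H2, changes first? The blind forecast that O2-O8 would change before O2-H2 along the path holds: along the path O2-H2 lags behind O2-O8. O2-O8 is half changed at 47% of the stretch of the path in which the bonds change, and O2-H2 is half changed at 74% of that stretch. Do C1-O2 and C3-O2 change one after the other, and do O2-H2 and H2-O10? Along the path C3-O2 and C1-O2 change together, and along the path H2-O10 and O2-H2 change together.

Attention then turns to O2-O8 and H2-O10: at 95% of the stretch of the path in which the bonds change the electronic energy at B3LYP-D3(BJ)/def2-SVP in the gas phase is 22.7 kcal/mol below the complex of the two partners, with C1-O2 at 1.64 Å (bond order 0.82), C3-O2 at 1.57 Å (0.87), H2-O10 at 1.00 Å (0.70), O2-H2 at 1.58 Å (0.16), O2-O8 at 2.26 Å (0.03). At 95% of that stretch the path is not yet at its end: the energy there lies 29.8 kcal/mol above the minimum at the product end of the path. The calculation gives a reaction energy in electronic energy between the minima at the two ends of the path at B3LYP-D3(BJ)/def2-SVP in the gas phase that comes to -52.5 kcal/mol.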